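In `O=c1o[cH:6][cH:3][c:8](-c2ccccc2)[cH:9]1.OC[C:7]#[CH:4]>>O=C1O[C@H:6]2[CH:3]=[C:8](c3ccccc3)[C@@H:9]1[C:7](CO)=[CH:4]2`, a phenyl group stands on C8 of the pyrone and a hydroxymethyl group on C7 of the alkyne. The step drawn here, read from left to right, is a Diels-Alder reaction of a 2-pyrone with an alkyne. The pyrone is a six-membered ring of five carbons and one oxygen, with a carbonyl group on the ring carbon between the ring oxygen and C9. Four ring carbons run in a chain: C6, C3, C8, C9. C6 is bonded to the ring oxygen and bears one hydrogen, C3 bears one hydrogen, C8 bears the phenyl group, and C9 bears one hydrogen and is bonded to the carbonyl carbon. C6 and C9 are the ends of this chain, and the ring oxygen and the carbonyl carbon link them on the other side of the ring. In the alkyne, a triple bond joins C4, which bears one hydrogen, to C7, which bears the hydroxymethyl group. Two new carbon-carbon bonds form between the molecules. C9-C7 joins the chain end next to the carbonyl carbon to the alkyne carbon with the hydroxymethyl group, and C6-C4 joins the chain end next to the ring oxygen to the alkyne carbon with the hydrogen. Within the pyrone, C3-C6 and C9-C8 each drop to a single bond, and C8-C3 rises to a double bond. C7-C4 is a triple bond in the alkyne and a double bond in the product. The product has a new ring of six carbons, C6, C3, C8, C9, C7 and C4, bridged between C6 and C9 by the ring oxygen and the carbonyl carbon. C6 now bears the ring oxygen, C3, C4 and one hydrogen, and C9 bears the carbonyl carbon, C8, C7 and one hydrogen. Both barriers count from the separated molecules, at B3LYP-D3(BJ)/def2-SVP, with geometries and harmonic frequencies of that level, as ideal gases at 298.15 K and 1 atm each; in this class two molecules meet at the saddle point. From electronic to Gibbs free energy a barrier adds three changes: zero-point energy, thermal enthalpy, and entropy times minus the temperature. This reaction's barrier: 16.9 kcal/mol in electronic energy, 30.5 kcal/mol in free energy; the correction is +13.6 kcal/mol. By itself the entropy term is +13.3 kcal/mol: two molecules that moved freely are one unit at the saddle point, and that motion is now vibration. 157 reactions counted for the class: a median correction of +13.5 kcal/mol, four in five between +12.4 kcal/mol and +14.8 kcal/mol; here it lies inside that range. Adding 13.5 kcal/mol to the electronic barrier of each of these reactions gave the one in free energy to within 1.3 kcal/mol in at least four cases in five: the margin to keep. This reaction's own sum, 30.4 kcal/mol, misses the computed 30.5 kcal/mol by 0.1 kcal/mol: inside the margin.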